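The forecaster looked at `C[C:1](Cl)=[CH2:9].O=[N+]([O-])c1cccc([C:7](=[O:3])[O:6][OH:5])c1>>C[C@:1]1(Cl)[CH2:9][O:5]1.O=[N+]([O-])c1cccc([C:7]([OH:3])=[O:6])c1` and thought at once of a peracid handing its outer oxygen O5 to a double bond. As drawn, from left to right, this step is an epoxidation of an alkene by a peracid (the Prilezhaev reaction). Partner A is `[CH2:9]=[C:1](C)Cl`, which bears C1 and C9, and partner B is `[O:3]=[C:7]([O:6][OH:5])c1cccc([N+](=O)[O-])c1`, which bears H5, O3, O5, O6 and C7. C1 carries a methyl group and a chlorine and is double-bonded to the methylene end C9. In partner B, C7 carries the carbonyl oxygen O3 and also O6, and O6 is joined to O5, which bears H5. A nitro group stands on the ring, meta to the carbon that bears C7. The product `C[C@:1]1(Cl)[CH2:9][O:5]1` holds a three-membered ring of two carbons and one oxygen, and `[O:6]=[C:7]([OH:3])c1cccc([N+](=O)[O-])c1` is the acid left behind. As drawn, C9-O5 and C1-O5 form, O5-O6 and O5-H5 break, and H5-O3 forms. In the same drawing, O6-C7 rises to a double bond, while C7-O3 and C9-C1 each drop to a single bond.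

The forecaster reasoned that the nitro group should draw electron density from C7 and weaken O5-O6. A weakened O5-O6 should make O5 more electrophilic and should lower the barrier. The forecaster expected the methyl group on C1 to donate electron density and help. The forecaster expected the chlorine on C1 to raise the barrier noticeably, since an electrophilic oxygen should need a nucleophilic double bond. The forecaster concluded that the barrier should lie somewhat above that of a plain alkyl-substituted alkene. The forecaster pictured O5-O6 as stretched but still unbroken at the transition state, since the oxygen transfer and the proton shift from O5 to O3 should run in concert with its cleavage. H5 should have begun to move toward O3, and the H5-O3 distance should still exceed that of a normal hydroxyl bond. The forecaster argued that a harder oxygen transfer should push the transition state toward the product side, and it judged the structure central overall.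

The calculation locates a transition state with a single imaginary frequency of 442i cm-1. Along the path the bonds change in one stage. Energies are given in electronic energy at ωB97M-V/def2-TZVP//B3LYP-D3(BJ)/def2-SVP in the gas phase and a barrier is counted from the complex of the two partners, unless something else is named. A first figure for the climb is an 11.4 kcal/mol barrier in electronic energy above the separated molecules at B3LYP-D3(BJ)/def2-SVP in the gas phase. The figure that belongs to the complex is a 29.9 kcal/mol barrier in electronic energy above the complex of the two partners at ωB97M-V/def2-TZVP//B3LYP-D3(BJ)/def2-SVP in the gas phase. The blind forecast of 17.0 kcal/mol for the barrier in electronic energy above the complex of the two partners at ωB97M-V/def2-TZVP//B3LYP-D3(BJ)/def2-SVP in the gas phase turned out 12.9 kcal/mol too low. The step as a whole comes to a reaction energy that comes to -54.9 kcal/mol in electronic energy between the minima at the two ends of the path at ωB97M-V/def2-TZVP//B3LYP-D3(BJ)/def2-SVP in the gas phase. Turning to the cost of deforming each molecule, the electronic distortion energy of partner B at B3LYP-D3(BJ)/def2-SVP in the gas phase, 27.6 kcal/mol, is larger than that of partner A, 2.1 kcal/mol. Against this stands an electronic interaction energy of -18.2 kcal/mol between the two distorted partners at the transition state at B3LYP-D3(BJ)/def2-SVP in the gas phase. For the frontier orbitals, the gap from the HOMO of partner B to the LUMO of partner A at B3LYP-D3(BJ)/def2-SVP, 8.0 eV, is larger than the gap from the HOMO of partner A to the LUMO of partner B at B3LYP-D3(BJ)/def2-SVP, 3.9 eV.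

The geometry comes next. The peroxide link starts from an O5-O6 distance of 1.42 Å at the reactant end of the path and then has an O5-O6 distance of 1.84 Å at the transition state. The forecast of 1.85 Å for O5-O6 turned out 0.01 Å too long, which counts as a hit. Toward O3, the path ends at an H5-O3 distance of 0.99 Å at the product end of the path, while the transition state has an H5-O3 distance of 1.65 Å at the transition state. The forecast of 1.25 Å for H5-O3 turned out 0.40 Å too short. The bond that H5 gives up starts from an O5-H5 distance of 0.99 Å at the reactant end of the path and then has an O5-H5 distance of 1.01 Å at the transition state. On the alkene side, the optimised structure has a C9-O5 distance of 1.95 Å and a C1-O5 distance of 2.25 Å. The finished ring has a C9-O5 distance of 1.45 Å at the product end of the path and a C1-O5 distance of 1.41 Å.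

The bond orders are of Wiberg's kind, in the IAO basis and the charges are IAO charges, at B3LYP-D3(BJ)/def2-SVP. Between the molecules, partner A has given up 0.35 e of charge at the transition state, and partner B has taken up 0.35 e of charge at the transition state. The two links to the alkene show C9-O5 with a bond order of 0.39 at the transition state and C1-O5 with a bond order of 0.21. The two bonds that O5 gives up show O5-O6 with a bond order of 0.50 and O5-H5 with a bond order of 0.72. The link to the carbonyl oxygen shows H5-O3 with a bond order of 0.14. The remaining frame has C9-C1 with a bond order of 1.48, O6-C7 with a bond order of 1.31 and C7-O3 with a bond order of 1.57. The motion across the transition state divides up as well: C9-O5 makes up 45% of the stretching of the several forming and breaking bonds in the imaginary mode, O5-O6 makes up 32% of the stretching of the several forming and breaking bonds in the imaginary mode, and C1-O5 makes up 21% of the stretching of the several forming and breaking bonds in the imaginary mode.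

How far has each bond come? O5-O6 has covered 49% of the way to its product bond order at the transition state, and C9-O5 has covered 43% of the way to its product bond order. On the alkene, C1-O5 has covered 22% of the way to its product bond order. For the proton, H5-O3 has covered 10% of the way to its product bond order, and O5-H5 has covered 9% of the way to its product bond order. Along the path H5-O3 and O5-H5 change together. On average the several forming and breaking bonds stand at 27% of their change in bond order at the transition state, with a synchronicity of 0.63 at the transition state. The blind forecast that the transition state would be central does not hold: this is an early transition state.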